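The ring of atoms in which the bonds change at the saddle point of `N#CC[N:3]=[N+:2]=[N-:7].C[C:9](C1CCC1)=[CH2:4]>>C[C@:9]1(C2CCC2)[N:7]=[N:2][N:3](CC#N)[CH2:4]1` has five members: N3, N2 and N7 from the azide, C4 and C9 from the alkene. The step drawn here, read from left to right, is a 1,3-dipolar cycloaddition of an azide to an alkene. N3 carries the cyanomethyl group and N7 is the terminal nitrogen of the azide. C4 is the methylene end of the carbon-carbon double bond, and C9, at its other end, carries a methyl group and a cyclobutyl ring. Two bonds form: N3-C4 and N7-C9. C4-C9 drops to a single bond, and N3-N2 drops to a single bond as well.

The saddle point and the minima on both sides were optimised at B3LYP-D3(BJ)/def2-SVP in the gas phase; each of the other levels discussed here is a single point on those geometries. Two questions are open. How high does the saddle point stand at the level of the geometry, and what number does each of the other levels give for it? For this discussion, unless the sentence names something else, read every energy as electronic energy at B3LYP-D3(BJ)/def2-SVP in the gas phase and every barrier as measured from the separated molecules.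

At the geometry's own level, the step has a 12.2 kcal/mol barrier in electronic energy above the separated molecules at B3LYP-D3(BJ)/def2-SVP in the gas phase. Across the whole step, the calculation arrives at a -33.6 kcal/mol reaction energy in electronic energy between the separate, relaxed molecules of the two sides at B3LYP-D3(BJ)/def2-SVP in the gas phase.

What does a second basis set give for the same saddle point? The step now has a 10.7 kcal/mol barrier in electronic energy above the separated molecules at B3LYP-D3(BJ)/6-31G(d)//B3LYP-D3(BJ)/def2-SVP in the gas phase. Between the two ends of the step, this single point yields a -35.1 kcal/mol reaction energy in electronic energy between the separate, relaxed molecules of the two sides at B3LYP-D3(BJ)/6-31G(d)//B3LYP-D3(BJ)/def2-SVP in the gas phase. Set against B3LYP-D3(BJ)/def2-SVP, B3LYP-D3(BJ)/6-31G(d)//B3LYP-D3(BJ)/def2-SVP lowers the barrier, counted from the separated molecules, by 1.5 kcal/mol; both barriers are in electronic energy in the gas phase.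

The next level returns to the basis set of the geometry's own level. Here the saddle point comes with a 20.6 kcal/mol barrier in electronic energy above the separated molecules at B3LYP/def2-SVP//B3LYP-D3(BJ)/def2-SVP in the gas phase. For the whole step, the calculation now has a -25.8 kcal/mol reaction energy in electronic energy between the separate, relaxed molecules of the two sides at B3LYP/def2-SVP//B3LYP-D3(BJ)/def2-SVP in the gas phase. Set against B3LYP-D3(BJ)/def2-SVP, B3LYP/def2-SVP//B3LYP-D3(BJ)/def2-SVP raises the barrier, counted from the separated molecules, by 8.4 kcal/mol; both barriers are in electronic energy in the gas phase.

Two levels remain, and they share one basis set. What do they give on the same structures? The first of them assigns the step a 21.7 kcal/mol barrier in electronic energy above the separated molecules at M06-2X/def2-TZVP//B3LYP-D3(BJ)/def2-SVP in the gas phase. Its figure for the whole step is a -32.9 kcal/mol reaction energy in electronic energy between the separate, relaxed molecules of the two sides at M06-2X/def2-TZVP//B3LYP-D3(BJ)/def2-SVP in the gas phase. Set against B3LYP-D3(BJ)/def2-SVP, M06-2X/def2-TZVP//B3LYP-D3(BJ)/def2-SVP raises the barrier, counted from the separated molecules, by 9.5 kcal/mol; both barriers are in electronic energy in the gas phase.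

The last level assigns the step a 21.0 kcal/mol barrier in electronic energy above the separated molecules at ωB97X-D/def2-TZVP//B3LYP-D3(BJ)/def2-SVP in the gas phase. Its figure for the whole step is a -33.4 kcal/mol reaction energy in electronic energy between the separate, relaxed molecules of the two sides at ωB97X-D/def2-TZVP//B3LYP-D3(BJ)/def2-SVP in the gas phase. Set against B3LYP-D3(BJ)/def2-SVP, ωB97X-D/def2-TZVP//B3LYP-D3(BJ)/def2-SVP raises the barrier, counted from the separated molecules, by 8.8 kcal/mol; both barriers are in electronic energy in the gas phase.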